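On seeing `Clc1cccc([N:1]=[N+:6]=[N-:7])c1.C/[CH:9]=[CH:4]/C=O>>C[C@@H:9]1[N:7]=[N:6][N:1](c2cccc(Cl)c2)[C@H:4]1C=O`, the forecaster reasoned that the aldehyde group should help the alkene react. The step drawn here, read from left to right, is a 1,3-dipolar cycloaddition of an azide to an alkene. Partner A is `[N-:7]=[N+:6]=[N:1]c1cccc(Cl)c1`, which bears N1, N6 and N7, and partner B is `C/[CH:9]=[CH:4]/C=O`, which bears C4 and C9. In partner A, N1 carries the chlorinated aryl ring, N6 stands in the middle of the chain with the formal positive charge, and N7 is the terminal nitrogen with the formal negative charge. In partner B, C4 carries the formyl group, C9 carries the methyl group, and the two carbons share the double bond. The product holds a ring of five atoms, and it closes through two new bonds, N1-C4 and N7-C9. In the drawn product, N1-N6 drops to a single bond and C4-C9 drops to a single bond.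

The forecaster expected the chlorinated aryl group to make the azide a weaker nucleophile. From this effect and that of the aldehyde the forecaster inferred a value for the barrier above the complex of the two partners. The forecaster reasoned that N7 and C9 would make an electronically unfavourable pair. It reasoned, mistakenly, that conjugation with the ring should enrich N1; such conjugation in fact draws electron density from N1 into the ring. C4, next to the formyl group, was mistaken for the electron-poor end of the alkene, which is in fact the far carbon, C9. The forecaster concluded that N1-C4 should be the shorter bond at the transition state, and that N7-C9 should stay longer. The forecaster pictured an alkene still largely intact at that point. It assumed that ring closure would release energy. The forecaster concluded that the transition state should be early.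

In the calculation, the path has a single stage. The reacting atoms form a ring of five atoms at the transition state, and the carbonyl group on C4 stands s-trans. The optimised saddle point has N1-C4 at 2.15 Å at the transition state; the forecast of 2.12 Å for N1-C4 proved 0.03 Å too short, which counts as a hit. The other new bond appears as N7-C9 at 2.02 Å; the forecast of 2.36 Å for N7-C9 proved 0.34 Å too long. The ring of the product has N1-C4 at 1.46 Å at the product end of the path and N7-C9 at 1.48 Å.

Bond orders describe the same structure in another way. By bond order is meant the Wiberg bond order in the IAO basis, by charge the IAO charge, at B3LYP-D3(BJ)/def2-SVP. The two new contacts carry N1-C4 with a bond order of 0.31 at the transition state and N7-C9 with a bond order of 0.43. Within the azide chain stand N1-N6 with a bond order of 1.41 and N7-N6 with a bond order of 2.05. The old double bond of the alkene appears as C4-C9 with a bond order of 1.42. N1-C4 has covered 33% of the way to its product bond order, and N7-C9 has covered 44% of the way to its product bond order. On average the two forming bonds stand at 38% of their change in bond order. The blind forecast that the transition state would be early holds: the saddle point is early.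

Energies come next. Unless the sentence names something else, read every energy as electronic energy at ωB97M-V/def2-TZVP on geometries from B3LYP-D3(BJ)/def2-SVP in the gas phase and every barrier as measured from the complex of the two partners. The frontier orbitals of the partners are the natural starting point. Partner A has the HOMO of partner A at -6.6 eV at B3LYP-D3(BJ)/def2-SVP and the LUMO of partner A at -1.4 eV at B3LYP-D3(BJ)/def2-SVP. Partner B has the HOMO of partner B at -6.9 eV at B3LYP-D3(BJ)/def2-SVP and the LUMO of partner B at -1.7 eV at B3LYP-D3(BJ)/def2-SVP. Across the two partners, the gap from the HOMO of partner B to the LUMO of partner A at B3LYP-D3(BJ)/def2-SVP, 5.6 eV, is larger than the gap from the HOMO of partner A to the LUMO of partner B at B3LYP-D3(BJ)/def2-SVP, 4.9 eV. The cost of reaching the saddle point divides into distortion and interaction: the 24.3 kcal/mol of electronic energy to distort partner A, the 8.9 kcal/mol of electronic energy to distort partner B and the electronic interaction energy of -20.3 kcal/mol between them add up to the barrier of 12.9 kcal/mol in electronic energy above the separated molecules at B3LYP-D3(BJ)/def2-SVP in the gas phase. Between the two ends of the path the calculation places a -21.2 kcal/mol reaction energy in electronic energy between the minima at the two ends of the path at ωB97M-V/def2-TZVP//B3LYP-D3(BJ)/def2-SVP in the gas phase. The climb to the saddle point comes out as a barrier of 25.3 kcal/mol in electronic energy above the complex of the two partners at ωB97M-V/def2-TZVP//B3LYP-D3(BJ)/def2-SVP in the gas phase. The blind forecast of 19.0 kcal/mol for the barrier in electronic energy above the complex of the two partners at ωB97M-V/def2-TZVP//B3LYP-D3(BJ)/def2-SVP in the gas phase proved 6.3 kcal/mol too low.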